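`C[C@:2]12[CH:6]=[CH:5][C@H:4]([O:7][C:1]1=O)[CH:3]=[C:10]2CO>>C[c:2]1[cH:6][cH:5][cH:4][cH:3][c:10]1CO.O=[C:1]=[O:7]`

`CS[C:10]1=[CH:3][C@H:4]2[CH:5]=[CH:6][C@:2]1(C)[C:1](=O)[O:7]2>>CS[c:10]1[c:2](C)[cH:6][cH:5][cH:4][cH:3]1.O=[C:1]=[O:7]`

The two reactions shown share their class: either one, taken from left to right as drawn, is a retro-Diels-Alder loss of carbon dioxide from the bicyclic adduct of a 2-pyrone and an alkyne.

The hydroxymethyl member and the methylthio member have the same bicyclic lactone skeleton on the left-hand side and carbon dioxide on the right-hand side. On the left-hand side of each reaction stands one molecule, in which the bridgeheads C2 and C4 are linked by three bridges: the lactone bridge through C1 and O7, the alkene bridge through C6 and C5, and the alkene bridge through C10 and C3. On the right-hand side stand two molecules: carbon dioxide, made up of C1, O7 and the carbonyl oxygen, and a disubstituted benzene ring, made up of C2, C6, C5, C4, C3 and C10. The changes of bonds are the same in both reactions. C2-C1 and C4-O7 break. No new bond joins atoms that are unbonded on the left-hand side. O7-C1 rises to a double bond. C2-C6, C2-C10, C5-C4 and C4-C3 gain double-bond character, and C6-C5 and C10-C3, drawn double on the left-hand side, become bonds of the benzene ring. The one group that is changed stands on C10: hydroxymethyl in the hydroxymethyl member, methylthio in the methylthio member. On each side it sits on an atom whose ring bonds change, and that atom is next to C2, an end of the broken C2-C1 bond.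

Gas phase and electronic energy are common to the four reaction energies; the four numbers rest on the structures optimised at B3LYP-D3(BJ)/def2-SVP; which member has the lower, that is the more negative, reaction energy is said only for differences above 1.0 kcal/mol; for both members the reaction energy is taken between the separate, relaxed molecules of the two sides, right-hand side less left-hand side. The reaction energies at B3LYP/def2-SVP are -52.9 kcal/mol (the hydroxymethyl member) and -51.9 kcal/mol (the methylthio member); neither is named as the lower, since 1.0 kcal/mol is too close to call. For the reaction energy at B3LYP-D3(BJ)/def2-SVP the calculation returns -46.6 kcal/mol for the hydroxymethyl member and -45.5 kcal/mol for the methylthio member; the difference comes to 1.1 kcal/mol, and the lower value belongs to the hydroxymethyl member. Subtracting the hydroxymethyl member's reaction energy from the methylthio member's gives the energy of a formal exchange: the methylthio member's reaction forwards, the hydroxymethyl member's backwards. The step from B3LYP/def2-SVP to B3LYP-D3(BJ)/def2-SVP changes the reaction energy of the hydroxymethyl member by +6.3 kcal/mol and that of the methylthio member by +6.4 kcal/mol; the difference between the two changes by 0.1 kcal/mol, from +1.0 kcal/mol to +1.1 kcal/mol. From 245 reactions of this class 326 pairs were formed and counted: the median sizes are 5.8 kcal/mol for the shift of a reaction energy and 0.2 kcal/mol for the change of a difference; in eight pairs out of ten the change stays at 0.4 kcal/mol or less; ranking is possible at B3LYP/def2-SVP for 248 pairs: at B3LYP-D3(BJ)/def2-SVP the ranking comes out the same in 236, opposite in none, too close to call in 12; the pairs counted for the class include this pair. Given a further pair from this class, estimate the difference at B3LYP-D3(BJ)/def2-SVP by the one at B3LYP/def2-SVP; eight times out of ten the two lie within 0.4 kcal/mol; the lower member stays the lower in 236 of 248 pairs that can be ranked; for a single reaction energy the median shift is 5.8 kcal/mol: at least twice a difference's 0.2 kcal/mol; whether either level is right in itself, these counts do not say. Carried over unchanged, this pair's difference would be off by 0.1 kcal/mol, within the 0.4 kcal/mol allowed; no ranking can be given at B3LYP/def2-SVP; at B3LYP-D3(BJ)/def2-SVP the hydroxymethyl member is the lower.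

How often such an estimate holds was counted on some computed cases of the class; for further cases it may hold less often.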